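The ring of atoms in which the bonds change is what I look for in this drawing: `C[CH:3]1N[C:4]1(C=O)[CH3:9].[O:2]=[CH2:8]>>C[CH:3](N[C:4](C=O)=[CH2:9])[CH2:8][OH:2]`. What changes in this step is this: a carbon-carbon bond forms, a hydrogen-oxygen bond forms, a carbon-carbon bond breaks, a carbon-hydrogen bond breaks, a carbon-carbon single bond becomes a double bond and a carbon-oxygen double bond becomes a single bond; the class of this step holds steps that start from two molecules, taken from a public data set and computed anew, that share one pattern of such changes with it. Of a structure only the changing bonds, and which of them have an atom in common, decide on membership; 10 non-hydrogen atoms is the largest member's size. At the saddle point the reacting atoms form a ring of six, running C3, C8, O2, H9, C9, C4 and back to C3. One molecule is an aziridine, a three-membered ring of C3, C4 and a nitrogen that carries a hydrogen. C3 carries a methyl group and a hydrogen. C4 carries a formyl group and the methyl carbon C9, and H9 is one of the three hydrogens on C9. The other molecule is formaldehyde, with C8 doubly bonded to O2 and two hydrogens on C8. C3-C4 breaks, and that opens the three-membered ring. C9-H9 breaks at the methyl carbon, and O2-H9 forms at the formaldehyde oxygen. C3-C8 forms between the aziridine carbon and the formaldehyde carbon. C4-C9 rises to a double bond, and C8-O2 drops to a single bond. New in the open-chain product are a hydroxymethyl group on C3 and a methylene end on C4. Both barriers count from the separated molecules, at B3LYP-D3(BJ)/def2-SVP in the gas phase, with geometries and harmonic frequencies of that level; in this class two molecules meet at the saddle point. Vibrations keep half a quantum each even at absolute zero: the zero-point energy; its change on the way to the saddle point goes into the barrier. -0.1 kcal/mol: that is the correction of this step, whose barrier is 46.3 kcal/mol in electronic energy and 46.2 kcal/mol with zero-point energy. 48 of this class's steps give a median correction of -2.1 kcal/mol; their middle four fifths span -3.6 kcal/mol to -0.9 kcal/mol; the step told here lies over that range. Taking 2.1 kcal/mol off the electronic barrier of each of these steps gave the one with zero-point energy to within 1.5 kcal/mol in at least four cases in five: the margin to keep. Checked on this step itself: 44.2 kcal/mol from the rule, 46.2 kcal/mol from the calculation, a distance of 2.0 kcal/mol, outside the margin. B3LYP-D3(BJ)/def2-SVP puts this step's electronic barrier too low: on the same geometries ωB97M-V/def2-TZVP gives 57.2 kcal/mol.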